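Look at the step on the board with me: `C[BH-:1](C)[O+:7]=[C:3](C1CC1)C1CC1>>C[B:1](C)[O:7][CH:3](C1CC1)C1CC1`. The forecaster pictured a hydride on boron reaching over to the carbonyl carbon inside one molecule. Now read the drawing yourselves. B1 carries two methyl groups and H1, and it is bonded to O7. C3 carries two cyclopropyl groups and is drawn with a double bond to O7, while boron bears a formal minus charge and O7 a formal plus charge. On the right, H1-C3 forms, B1-H1 breaks, and boron has three neighbours. As drawn, from left to right, this step is a hydride shift from boron to carbon in the Lewis adduct of a borane and a carbonyl compound.

What did the forecaster make of this, with nothing but the structures in hand? It reasoned that a strong carbon-hydrogen bond and a strong boron-oxygen bond were gained for a weak boron-hydrogen bond. It also argued that the charge separation of the left side would be quenched. The step should then be strongly exothermic. The forecaster argued that the two methyl groups would make the hydride a good donor. It thought that the two cyclopropyl groups should stabilise positive character at C3 and should push the barrier up. The forecaster judged that the hydride would stay easy to deliver because it was already held close to C3. For so exothermic a step it expected an early transition state. The boron-hydrogen bond should be only modestly stretched at that point, and the new carbon-hydrogen bond should still be long. The forecaster then guessed a figure for the barrier and a length for each of the two bonds.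

Keep those guesses in your head as you turn to the calculation. The level is ωB97M-V/def2-TZVP//B3LYP-D3(BJ)/def2-SVP in the gas phase and the energies are given in electronic energy with zero-point energy, unless something else is named; a barrier is counted from the reactant at its lowest located minimum. Start with the two ends of the step. The calculation gives a -33.2 kcal/mol reaction energy in electronic energy with zero-point energy between the separate, relaxed molecules of the two sides at ωB97M-V/def2-TZVP//B3LYP-D3(BJ)/def2-SVP in the gas phase. How high is the climb between them? It comes to a barrier of 13.6 kcal/mol in electronic energy with zero-point energy above the reactant at its lowest located minimum at ωB97M-V/def2-TZVP//B3LYP-D3(BJ)/def2-SVP in the gas phase. The blind forecast of 8.0 kcal/mol for the barrier in electronic energy with zero-point energy above the reactant at its lowest located minimum at ωB97M-V/def2-TZVP//B3LYP-D3(BJ)/def2-SVP in the gas phase came out 5.6 kcal/mol too low.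

What does the route between the two ends look like? The path has a single stage. Now take the hydrogen itself, and begin with its grip on boron. The optimised structures show B1-H1 at 1.23 Å at the reactant end of the path and B1-H1 at 1.27 Å at the transition state. The forecast of 1.36 Å for B1-H1 came out 0.09 Å too long, which counts as a hit. What about the carbon side, where H1 is headed? There you have H1-C3 at 1.10 Å at the product end of the path and H1-C3 at 1.87 Å at the transition state. On this distance, the forecast of 1.48 Å for H1-C3 came out 0.39 Å too short.

How far have the bonds come, then? You need one definition for that question. By bond order is meant the Wiberg bond order in the IAO basis, by charge the IAO charge, at B3LYP-D3(BJ)/def2-SVP. The hydrogen's two bonds stand at an H1-C3 bond order of 0.13 at the transition state and a B1-H1 bond order of 0.75. Around O7 you find a C3-O7 bond order of 1.31 and a B1-O7 bond order of 0.57. Measured along the whole change, H1-C3 has made 13% of its change in bond order, and B1-H1 has made 20% of its change in bond order. The two forming and breaking bonds have made 17% of their change in bond order on average. The blind forecast that the transition state would be early holds: the transition state is early.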